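`C[C:5](O)=[O:9].C[N:6](N)[C:4](=O)O`

Methyl, hydroxyl and a doubly bonded oxygen, O9, sit on C5, the carboxyl carbon of acetic acid. Methyl, amino and a carboxyl carbon, C4, sit on N6 of the second reactant, a carbamic acid in which C4 also bears a doubly bonded oxygen and a hydroxyl group. The step as drawn is `C[C:5](O)=[O:9].C[N:6](N)[C:4](=O)O>>C[C:5](O)([O:9][C:4](=O)O)[N:6](C)N`. A class means here the same pattern of bonds that form, break or change their order, between the same elements; its members are steps of two public data sets, computed anew.

No atom of the three species carries a formal charge. N6 has three neighbours, the methyl carbon, the amino nitrogen and C4, and bears no hydrogen. C5 and C4 are both bonded to two oxygens, one double and one hydroxyl; the third neighbour of C5 is the methyl carbon, and the third neighbour of C4 is N6. Two bonds form and one breaks, all in the same step. The N6-C4 bond breaks. N6 attaches to the carboxyl carbon of acetic acid in the new bond N6-C5, and the carbonyl oxygen of acetic acid attaches to the carboxyl carbon of the carbamic acid in the new bond C4-O9. The C5-O9 bond drops to a single bond. No hydrogen changes its place: the amino group and both hydroxyl groups stay as drawn. At the saddle point the reacting atoms N6, C4, O9 and C5 form a ring of four atoms. In the open-chain product, C5 bears four single bonds, to methyl, hydroxyl, O9 and N6, and O9 now links C5 to C4, which retains its doubly bonded oxygen and its hydroxyl group.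

Gas phase, electronic energies, barriers from the separated molecules; the geometries come from B3LYP-D3(BJ)/def2-SVP. From B3LYP/def2-SVP to B3LYP-D3(BJ)/def2-SVP this step's barrier goes from 48.1 kcal/mol to 40.5 kcal/mol: by -7.6 kcal/mol. Among the 121 steps of its class computed alike the median move is -5.4 kcal/mol; between -7.3 kcal/mol and -4.1 kcal/mol lie eight of ten: this step lies under the lower end of that span. The barrier at B3LYP/def2-SVP with the class's median added came within 1.9 kcal/mol of the barrier at B3LYP-D3(BJ)/def2-SVP in eight of ten or more of these steps: allow for as much on a next step of the class. On this step itself 48.1 kcal/mol with the median added gives 42.7 kcal/mol, 2.2 kcal/mol from the 40.5 kcal/mol at B3LYP-D3(BJ)/def2-SVP: outside that allowance; taken as it is, the barrier at B3LYP/def2-SVP misses that at B3LYP-D3(BJ)/def2-SVP by 7.6 kcal/mol; this step is one of the 121 steps counted.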